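Look at `C=[C:5](C(C)N)[CH2:8][NH2:4]` with me and start from what is drawn. C5 is an alkene carbon: it carries a terminal methylene group by a double bond, a carbon that bears a methyl group and an amino group, and the carbon C8. C8 in turn holds the amino nitrogen N4 and the hydrogen H8. What do the products ask for? In `C=[CH:5]C(C)N` the former H8 sits on C5, and in `[NH2+:4]=[CH-:8]` the carbon C8 has gone off with N4 alone. C5-H8 forms. C8-H8 breaks, and C8-C5 breaks. The three atoms C5, C8 and H8 make up a three-membered ring at the transition state, and the C8-N4 bond lies outside that ring.

What would you say about this step with only the drawing in hand? A forecaster who saw no number reasoned as follows. The forecaster pictured the departing one-carbon fragment as poorly stabilised, so it expected the transition state to be late. The forecaster thought that the nitrogen lone pair could support C8 only once H8 had left, so C5-H8 should change before C8-C5. It reasoned that the hydrogen would cross while the carbon-carbon bond was merely stretched. The forecaster expected a single stage through one transition state. For the barrier the forecaster argued that the price of a strong carbon-carbon bond should be offset in part by the new bond from carbon to hydrogen.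

Now we walk the path. Two conventions come along. On energies, what follows is electronic energy at B3LYP-D3(BJ)/def2-SVP in the gas phase wherever nothing else is named, with each barrier counted from the minimum at the reactant end of the path. On the bonds, by bond order is meant the Wiberg bond order in the IAO basis, by charge the IAO charge.

Where do the three ring atoms stand at the start of the stretch? Keep your eye on the distance from H8 to C5 and on the carbon-carbon bond: 1% into the stretch of the path in which the bonds change, the electronic energy at B3LYP-D3(BJ)/def2-SVP in the gas phase stands at 27.8 kcal/mol above the minimum at the reactant end of the path; C5-H8 is 2.37 Å long (bond order 0.00), C8-H8 is 1.10 Å long (0.96), C8-C5 is 1.96 Å long (0.82).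

How high is the top? The path passes over a 76.6 kcal/mol barrier in electronic energy above the minimum at the reactant end of the path at B3LYP-D3(BJ)/def2-SVP in the gas phase. On the same geometries, the second method yields an 81.9 kcal/mol barrier in electronic energy above the minimum at the reactant end of the path at ωB97M-V/def2-TZVP//B3LYP-D3(BJ)/def2-SVP in the gas phase. Concerning that height, the blind forecast of 74.0 kcal/mol for the barrier in electronic energy above the minimum at the reactant end of the path at B3LYP-D3(BJ)/def2-SVP in the gas phase lies 2.6 kcal/mol under the calculated value.

Where on the path does the top sit? In the calculation, the transition state comes at 40% of the stretch of the path in which the bonds change. As to its position, the blind forecast that the transition state would be late does not hold: judged by how far the bond changes have come, the transition state is central.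

Which bond has come how far there? Look at the ring once again: C8-C5 is further along than C5-H8 at the transition state, and at the transition state, C8-C5 is further along than C8-H8. For the midpoints of the changes, C8-C5 reaches half of its change at 39% of the stretch of the path in which the bonds change, while C5-H8 reaches half of its change at 45% of that stretch. Turning to the sequence: the blind forecast that C5-H8 would change before C8-C5 along the path has the numbers leaning against it: they put C8-C5 ahead, though not by enough on every measure for a firm call.

Does anything interrupt the passage from one side to the other? The forecast that the path would run in one stage holds: the path runs in one stage.

Finally go to the product end and ask where H8 now sits and how distant C8 is from C5: 99% into the stretch of the path in which the bonds change, the electronic energy at B3LYP-D3(BJ)/def2-SVP in the gas phase stands at 58.6 kcal/mol above the minimum at the reactant end of the path; C5-H8 is 1.10 Å long (bond order 0.89), C8-H8 is 2.01 Å long (0.06), C8-C5 is 2.78 Å long (0.04).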